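`COc1ccc([C:7]#[N+:4][CH2-:3])cc1.FC(F)(F)[C:6]#[CH:9]`

A para-methoxyphenyl ring sits on C7 of the nitrile ylide `COc1ccc([C:7]#[N+:4][CH2-:3])cc1`; C7 is triple-bonded to a positively charged N4, and N4 carries C3, a methylene end with a formal negative charge. A trifluoromethyl group sits on C6 of the alkyne `FC(F)(F)[C:6]#[CH:9]`, and the other alkyne carbon, C9, bears one hydrogen. The two molecules are drawn as giving `COc1ccc([C:7]2=[N:4][CH2:3][C:6](C(F)(F)F)=[CH:9]2)cc1`.

The step drawn here, read from left to right, is a 1,3-dipolar cycloaddition of a nitrile ylide to an alkyne.

Which atoms are joined on the product side that stand apart on the reactant side? C7-C9 is a new bond between the aryl-bearing carbon and the alkyne carbon with the hydrogen. C3-C6 is a new bond between the methylene end and the alkyne carbon with the trifluoromethyl group.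

What is gone from the reactant side? No pair of bonded atoms is separated in the drawing; what is lost is bond multiplicity. C9-C6, a triple bond in the alkyne, is drawn as a double bond in the product. The carbon-nitrogen triple bond of the ylide is likewise drawn as a double bond. The formal charges on the nitrogen and on the methylene end are gone as well.

What kind of molecule results? The product is neutral and holds a five-membered ring of four carbons and one nitrogen. The ring atoms C7, N4 and C3 come from the ylide, and C6 and C9 come from the alkyne.

The energies are electronic, in the gas phase; the two levels differ in how the energy is computed, not in the structures: the geometries are those of B3LYP-D3(BJ)/def2-SVP; a reaction energy is the difference between the separate, relaxed molecules of the two sides. This step's reaction energy reads -100.4 kcal/mol at B3LYP-D3(BJ)/def2-SVP and -103.1 kcal/mol at ωB97M-V/def2-TZVP: a shift of -2.7 kcal/mol. Among the 296 steps counted for this class, shifts run from -4.5 kcal/mol to -2.2 kcal/mol in eight cases of ten, with a median of -2.9 kcal/mol; this step is among those counted and lies inside that span. Given a further step of the class, the reaction energy at ωB97M-V/def2-TZVP is estimated as the one at B3LYP-D3(BJ)/def2-SVP less 2.9 kcal/mol; 1.6 kcal/mol is the margin, that span's farthest reach from its median; the margin tells how well the one level can stand in for the other in this class, not how accurate either is. Applied to this step, the rule turns -100.4 kcal/mol into -103.3 kcal/mol (less 2.9 kcal/mol); the value computed at ωB97M-V/def2-TZVP is -103.1 kcal/mol, 0.2 kcal/mol away, inside the margin.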